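`C/[CH:9]=[CH:7]\[CH2:1][O:2][CH:3]=[CH2:6]`

Two bonds have to be dealt with before anything else can be said: C6-C9 forms and O2-C1 breaks. That is what the drawn structures demand, nothing beyond it. The starting material is `C/[CH:9]=[CH:7]\[CH2:1][O:2][CH:3]=[CH2:6]`, an ether in which O2 links the methylene carbon C1 to the vinyl carbon C3. The product is `C[C@@H:9]([CH2:6][CH:3]=[O:2])[CH:7]=[CH2:1]`, where C9 carries the methyl group, the new link to C6 and the vinyl group made of C7 and C1.

The remaining changes can be read off in the same way. C3-O2 rises to a double bond, and the oxygen ends in an aldehyde. C1-C7 rises to a double bond. C6-C3 drops to a single bond, and C7-C9 drops to a single bond. Counting the reacting atoms round, C1, O2, C3, C6, C9 and C7, gives a ring of six atoms at the transition state, and the calculation finds it in a chair shape.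

What the drawing leaves open is everything about timing and cost. Do the two bonds change as one event, or does one of them move while the other waits? Where on the path does the transition state lie? How high is the barrier?

A sceptic needs the conventions settled beforehand. For the energies, energies are given in electronic energy at B3LYP-D3(BJ)/def2-SVP in the gas phase, unless something else is named, and a barrier is counted from the minimum at the reactant end of the path. For the electronic quantities, the charges are IAO charges and the bond orders are of Wiberg's kind, in the IAO basis.

Now to the reactant end of the path. What has to be known there is how distant C6 and C9 still are, and whether O2 still holds C1. The calculation gives the answer in one place: at 3% of the stretch of the path in which the bonds change the electronic energy at B3LYP-D3(BJ)/def2-SVP in the gas phase is 13.0 kcal/mol above the minimum at the reactant end of the path, with C6-C9 at 2.72 Å (bond order 0.04), O2-C1 at 1.50 Å (0.86).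

Next comes the top of the path. Where does it stand? According to the calculation, the transition state lies at 40% of the stretch of the path in which the bonds change. How high is it? The calculation gives a 26.9 kcal/mol barrier in electronic energy above the minimum at the reactant end of the path at B3LYP-D3(BJ)/def2-SVP in the gas phase. One number from one method deserves a second opinion on the same geometry, and that opinion is a 32.0 kcal/mol barrier in electronic energy above the minimum at the reactant end of the path at ωB97M-V/def2-TZVP//B3LYP-D3(BJ)/def2-SVP in the gas phase.

The question of sequence is still open, and two lengths at a single point do not answer it for the whole path. What is needed is a comparison of the two bonds over the entire stretch. Here the calculation finds that along the path O2-C1 changes before C6-C9.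

Last, the product end. What to look at there is whether C6 and C9 stand at bonding distance, what remains between O2 and C1, and where the energy has arrived. The calculation shows that at 96% of the stretch of the path in which the bonds change the electronic energy at B3LYP-D3(BJ)/def2-SVP in the gas phase is -2.1 kcal/mol above the minimum at the reactant end of the path, with C6-C9 at 1.68 Å (bond order 0.89), O2-C1 at 2.42 Å (0.04).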